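Bonds to make and bonds to break, by atom label, come straight off the drawn reaction: `C[C:7](C)=[S+:4][O-:6].C[C:5]#[C:1]c1ccc(F)cc1>>C[C:7]1(C)[S:4][O:6][C:5](C)=[C:1]1c1ccc(F)cc1`. As drawn, from left to right, this step is a 1,3-dipolar cycloaddition of a sulfine (a thiocarbonyl oxide) to an alkyne.

Two bonds form: C7-C1 and O6-C5. Nothing in the drawing breaks outright. C7-S4 drops to a single bond, and C1-C5 drops to a double bond. S4 and O6 stay neighbours on both sides of the arrow.

Take the sulfine. Its backbone is a chain of three atoms, C7, S4 and O6, and both methyl groups sit on C7, which carries no hydrogen. S4 bears the formal plus charge and O6 the formal minus charge, and O6 is bonded to S4 alone. The two ends of this chain are a carbon and an oxygen, and these are the atoms that take up the new bonds.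

The alkyne has a substituent at each end. C5 carries a methyl group, and C1 carries a benzene ring with fluorine at the para position. Neither alkyne carbon bears a hydrogen. The drawing pairs the ends in one particular way: C7 joins C1, the carbon with the aryl ring, and O6 joins C5, the carbon with the methyl group.

The product is a neutral five-membered ring of C7, S4, O6, C5 and C1, with no formal charge left on S4 or O6. C7 is now a saturated ring carbon with its two methyl groups, S4 has a single bond to each ring neighbour, and the ring's carbon-carbon double bond has the methyl group on C5 and the aryl group on C1.

Electronic energies in the gas phase, barriers from the separated molecules; both levels on geometries from B3LYP-D3(BJ)/def2-SVP. This step's barrier is 13.1 kcal/mol at B3LYP-D3(BJ)/def2-SVP and 23.3 kcal/mol at ωB97M-V/def2-TZVP: it moves by +10.2 kcal/mol. Of its class 511 steps are computed alike: for them that move has a median of +10.6 kcal/mol, and eight of ten lie between +9.5 kcal/mol and +11.7 kcal/mol: this step lies inside that span. For a next step of this class computed alike: add the class's median to the barrier at B3LYP-D3(BJ)/def2-SVP and allow for 1.1 kcal/mol: so near the sum came to the barrier at ωB97M-V/def2-TZVP in eight of ten or more of these steps. Tried on this step: 23.7 kcal/mol expected, 23.3 kcal/mol found at ωB97M-V/def2-TZVP: off by 0.4 kcal/mol, inside the allowance.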